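Bonds to be made and broken, by atom label, for this step: `CCC(=O)/[C:8](=[CH:9]/[CH:7]=[CH2:2])[CH:4]=[CH2:1]>>CCC(=O)[C:8]1=[CH:4][CH2:1][CH2:2][CH:7]=[CH:9]1`. As drawn, from left to right, this step is a 6 pi electrocyclic ring closure.

C2-C1 is the one sigma bond to be made, and it joins the two terminal methylene carbons of the chain. No sigma bond breaks anywhere in the step; everything else is a change of bond order among the six chain carbons. The reactant is an open triene with the carbon chain C1, C4, C8, C9, C7, C2, in which three double bonds alternate with two single bonds. C4-C1 drops to a single bond, C9-C8 drops to a single bond, and C2-C7 drops to a single bond. C8-C4 rises to a double bond, and C7-C9 rises to a double bond.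

C1 and C2 each carry two hydrogens; C4, C9 and C7 each carry one, and no hydrogen changes its carbon in this step. The propanoyl group, a carbonyl carbon with its oxygen and an ethyl group, is the single substituent on the chain. It stands on C8, which carries no hydrogen. The carbon-oxygen double bond and the ethyl group are the same in both structures. Across C9-C8 as drawn, C4 and C7 are cis to each other, and the propanoyl group is trans to C7.

The product is a cyclohexadiene: C2-C1 closes a ring of six carbons, with C1 and C2 as its two adjacent methylene carbons and the propanoyl group now on a ring carbon, C8.

Electronic energies in the gas phase, barriers from the reactant at its lowest located minimum; both levels on geometries from B3LYP-D3(BJ)/def2-SVP. The barrier of this step: 24.8 kcal/mol at B3LYP/def2-SVP; 23.8 kcal/mol at B3LYP-D3(BJ)/def2-SVP; the move, -1.0 kcal/mol. The 171 steps of its class computed alike show -1.5 kcal/mol in the median for that change, eight of ten between -3.3 kcal/mol and -1.0 kcal/mol: this step lies at the upper edge of that span. What to allow for on a next step of this class computed alike: 1.8 kcal/mol around the barrier at B3LYP/def2-SVP with the class's median added, as in eight of ten or more of these steps. For this step too the sum came within the allowance: 23.3 kcal/mol, 0.5 kcal/mol from its barrier at B3LYP-D3(BJ)/def2-SVP.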